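Two bonds have to change in `N1(C(c2nc3sc(c(CC(C)C)n3[c:9]2[Cl:8])Cl)=O)CC(N(C2CCCC2)CC1)=O.C1CC[NH:5]C1>>C1CC(CC1)N1C(=O)CN(C(c2nc3n([c:9]2[NH+:5]2CCCC2)c(c(s3)Cl)CC(C)C)=O)CC1.[Cl-:8]`: C9-N5 forms and C9-Cl8 breaks. As drawn, the step is an attack of a neutral amine on a heteroaryl carbon that carries chlorine. I read the structures next. C9 is a carbon of the fused ring system, bonded to a ring nitrogen and to the ring carbon that carries the amide carbonyl. Cl8 is its only substituent. N5 is the nitrogen of the pyrrolidine and bears one hydrogen. The substrate carries a second chlorine, on the carbon next to sulfur, and that chlorine stays in place. In the product N5 is bonded to C9 and bears a hydrogen and a positive formal charge. Cl8 stands alone as chloride. The two products thus carry opposite charges.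

What is open? What is the barrier? Does that number stay put when I change the kind of energy? Does it stay put when I change the zero? I take these one at a time.

I need a convention before any number: barriers start from the separate molecules, in gas-phase electronic energy, save where noted. Behind energies and coordinates stands OrbMol v2 (a neural network potential). I begin with the bare number. The computation shows a barrier of 15.0 kcal/mol in electronic energy above the isolated molecules. One starting conformer underlies the barrier.

Now the kind of energy. I step straight to free energy, with low modes after Grimme. That treatment places each vibration between an oscillator and a free rotor, the softer the vibration the closer to the rotor. Next comes a barrier of 30.2 kcal/mol in free energy (low modes after Grimme, 298 K, 1 atm) above the separated molecules. The barrier from the separate molecules goes up by 15.2 kcal/mol as free energy takes the place of electronic energy.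

Now the zero. From where do I count? Two partners give me two choices: the separate molecules, which I have used so far, or the two partners bound as one minimum. I take the second. Now I have a barrier of 25.0 kcal/mol in electronic energy above the partners' complex. The electronic barrier is 10.0 kcal/mol higher from the two partners' complex than from the isolated molecules. Beside it stands a barrier of 26.8 kcal/mol in free energy above the partners' complex.

One thing remains: where the step leads. The step has a reaction energy of -1.5 kcal/mol in electronic energy between the minima at either end, with the products still together as an ion pair (the zero here is the complex, not the isolated molecules). The potential was trained to match ωB97M-V in def2-TZVPD. The energy of the saddle point was lowered by three tenths of a kcal/mol, to match DFT on similar steps. Not drawn is a hydrogen bond at the saddle point and at the end, from a hydrogen on nitrogen of the pyrrolidine to a carbonyl oxygen of the substrate.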